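In `C[C:11]1=[CH:3][CH2:1][C:9](c2ccccc2Cl)=[CH:5][CH2:10]1>>C[c:11]1[cH:3][cH:1][c:9](-c2ccccc2Cl)[cH:5][cH:10]1.[H][H]` the reacting carbons C1 and C10 are both methylene carbons, and each has a substituted ring carbon beside it: C9, with the ortho-chlorophenyl group, next to C1, and C11, with the methyl group, next to C10. As drawn, from left to right, this step is a loss of dihydrogen from a cyclohexa-1,4-diene to an arene. The remaining neighbours, C3 beside C1 and C5 beside C10, each carry one hydrogen. C1 and C10 stand opposite each other in the six-membered ring, with two carbons between them on either side. Each methylene carbon holds two hydrogens, of which one leaves: H1 on C1, H10 on C10. H1-C1 and C10-H10 break, and H1-H10 forms. C1-C3, C1-C9, C11-C10 and C10-C5, drawn single in the diene, gain double-bond character. C3-C11 and C5-C9 are the two drawn double bonds of the diene and become ring bonds of the arene. The arene is a biphenyl with the methyl group para to the ring junction and, on the other ring, a chlorine ortho to it; the other product is dihydrogen. No structure was relaxed in a solvent model: each such model acts on the gas-phase geometries as they are; a barrier is counted from the reactant at its lowest located minimum; the barriers told here are electronic energies, all at B3LYP-D3(BJ)/def2-SVP. This step's barrier stands at 46.3 kcal/mol in the gas phase and at 46.1 kcal/mol in a conductor-like polarizable continuum model of toluene, and the shift is -0.2 kcal/mol. Across the 117 steps counted in this class, the shift of the barrier has -0.2 kcal/mol as its median and -0.3 kcal/mol to -0.1 kcal/mol as the span of eight in ten; this step belongs to those counted and lies within that span. Where a further step of this class comes in, its barrier in the gas phase less 0.2 kcal/mol stands for the one in the conductor-like model of toluene, the margin being 0.1 kcal/mol, the farthest that the span runs from its median; what the margin covers is the shift's spread among the counted steps, not a model's error. Put to this step, the rule gives 46.3 kcal/mol less 0.2 kcal/mol, or 46.1 kcal/mol: to the tenth the barrier computed in the conductor-like model of toluene; without the 0.2 kcal/mol of the rule the gap is 0.2 kcal/mol.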